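`CC[C:6]#[N+:5][O-:7].C[C:2]#[C:3]Br>>CC[c:6]1[n:5][o:7][c:2](C)[c:3]1Br`

`CC[C:6]#[N+:5][O-:7].CC[C:3]#[C:2]C>>CC[c:6]1[n:5][o:7][c:2](C)[c:3]1CC`

As drawn, from left to right, either reaction is a 1,3-dipolar cycloaddition of a nitrile oxide to an alkyne.

The bromo member carries a bromine atom on C3 where the ethyl member carries an ethyl group, and that is the single change between the two structures. The group stands directly on a reacting atom: C3 is one end of the alkyne's triple bond and an atom of a new ring bond. The other partner is the same molecule in both members, propanenitrile oxide, a chain of C6, N5 and O7 with an ethyl group on C6, a formal positive charge on N5 and a formal negative charge on O7. The alkyne of the bromo member is a propyne with bromine on its terminal carbon; that of the ethyl member is an internal alkyne of five carbons. In each, C2 bears a methyl group. Two bonds form, C6-C3 and O7-C2, and no bond breaks as drawn. C6-N5 and C3-C2 are drawn as triple bonds in the reactants and as ring bonds in the products. Each product is an isoxazole, a five-membered ring of C6, N5, O7, C2 and C3, and carries no formal charges. It holds an ethyl group on C6, the methyl group on C2, and on C3 the bromine atom in the bromo member or the ethyl group in the ethyl member.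

Either member's barrier starts from the separated molecules; at 1.0 kcal/mol or less a gap counts as too close to call; the barriers are given in electronic energy, in the gas phase; both levels use one set of geometries, optimised at B3LYP-D3(BJ)/def2-SVP.

The bromo member's barrier stands at 18.0 kcal/mol and the ethyl member's at 20.0 kcal/mol at M06-2X/def2-TZVP; the gap is 2.0 kcal/mol, and the lower barrier is the bromo member's.

For the bromo member the barrier at ωB97M-V/def2-TZVP is 14.7 kcal/mol, for the ethyl member it is 16.8 kcal/mol; the gap is 2.1 kcal/mol, and the lower barrier is the bromo member's.

The change from M06-2X/def2-TZVP to ωB97M-V/def2-TZVP moves the bromo member's barrier by -3.3 kcal/mol and the ethyl member's by -3.2 kcal/mol; the ethyl member's barrier less the bromo member's makes a gap of +2.0 kcal/mol before the change and of +2.1 kcal/mol after, a move of 0.1 kcal/mol.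

Among 245 counted pairs that 172 reactions of the class form, a barrier's move has a median size of 3.1 kcal/mol, a gap's move one of 0.2 kcal/mol, and eight of ten gaps move by no more than 0.5 kcal/mol; of the 122 pairs with a called gap at M06-2X/def2-TZVP the order is the same at ωB97M-V/def2-TZVP for 112, the other way round for none and too close to call for 10; this pair is one of those counted.

Where a further pair of the class comes in, the estimate of the gap at ωB97M-V/def2-TZVP is the gap at M06-2X/def2-TZVP, to within 0.5 kcal/mol in eight cases of ten; the barriers themselves move at least twice as far: 3.1 kcal/mol in the median against 0.2 kcal/mol; what is counted is what the change of level does to a pair's gap, not the error of either level.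

For this pair the gap's move is 0.1 kcal/mol: within the 0.5 kcal/mol that covers eight cases of ten; and the order stands: the lower barrier is the bromo member's at M06-2X/def2-TZVP and at ωB97M-V/def2-TZVP.

How often such an estimate holds was counted on some computed cases of the class; for further cases it may hold less often.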